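`[BH3-:7][NH3+:4].C[C:5](C)=[N:1]c1ccccc1Cl>>[BH2:7][NH2:4].C[CH:5](C)[NH:1]c1ccccc1Cl`

`[BH3-:7][NH3+:4].C[C:5](C)=[N:1]c1c(F)c(F)c(F)c(F)c1F>>[BH2:7][NH2:4].C[CH:5](C)[NH:1]c1c(F)c(F)c(F)c(F)c1F`

The two reactions shown share their class: either one, taken from left to right as drawn, is a transfer of two hydrogens from an amine borane to an imine.

One group separates the two reactions: the halogen-bearing ring. On both sides of each reaction it stands directly on N1, an atom whose bonds change. The 2-chlorophenyl member has one chlorine on that ring, on a ring carbon next to the carbon bonded to N1. The pentafluorophenyl member has a fluorine on each of the five ring carbons other than the one bonded to N1. These halogens stand further off from the reacting atoms than the ring carbon bonded to N1.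

The left-hand side of each reaction holds two molecules. One is the amine borane, with B7 and N4 joined, a formal minus charge on B7 and a formal plus charge on N4; H7 is one of the hydrogens on B7, and H4 is one of those on N4. The other is the imine, in which C5 carries two methyl groups and a double bond to N1.

The right-hand side also holds two molecules. One has B7 and N4 with two hydrogens on each and no formal charges. The other is the amine, with the former H7 on C5 and the former H4 on N1.

H7-C5 and H4-N1 are the new bonds. B7-H7 and H4-N4 are gone. C5-N1 drops to a single bond.

In the solvent model no structure is relaxed again: reactants and products stand as optimised in the gas phase; lower means more negative or less positive, and a lower member is named only where the two differ by more than 1.0 kcal/mol; either member's reaction energy is a difference between the separate, relaxed molecules of the two sides: right-hand side less left-hand side; the four reaction energies are electronic energies, computed at B3LYP-D3(BJ)/def2-SVP.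

In the gas phase the 2-chlorophenyl member shows a reaction energy of -30.0 kcal/mol, the pentafluorophenyl member one of -28.9 kcal/mol, so that the 2-chlorophenyl member lies 1.1 kcal/mol lower.

The 2-chlorophenyl member's reaction energy in a conductor-like polarizable continuum model of acetonitrile amounts to -18.4 kcal/mol, the pentafluorophenyl member's to -17.0 kcal/mol: the 2-chlorophenyl member is lower in reaction energy by 1.4 kcal/mol.

Run the pentafluorophenyl member's reaction forwards and the 2-chlorophenyl member's backwards, on paper: the energy of that exchange is the pentafluorophenyl member's reaction energy less the 2-chlorophenyl member's.

As the medium changes, the 2-chlorophenyl member's reaction energy shifts by +11.6 kcal/mol, the pentafluorophenyl member's by +11.9 kcal/mol; that takes the difference from +1.1 kcal/mol to +1.4 kcal/mol: a change of 0.3 kcal/mol.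

From 125 reactions of this class 151 pairs were formed and counted: the median shift of a reaction energy is 10.8 kcal/mol in size, the median change of a difference 0.5 kcal/mol; eight in ten differences change by 1.1 kcal/mol or less; a lower member is named in the gas phase in 95 pairs; in the conductor-like model of acetonitrile that member stays lower in 91, gives way in none, and the call is too close in 4; that count includes this pair.

In the case of one more pair from this class, the difference in the gas phase serves as the estimate in the conductor-like model of acetonitrile, to within 1.1 kcal/mol eight times out of ten; the ranking is kept in 91 of 95 ranked pairs; single reaction energies are shifted at least twice as much, 10.8 kcal/mol against 0.5 kcal/mol in the median; agreement between the two settings is counted; the accuracy of the continuum model is a separate matter.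

Carried over unchanged, this pair's difference would be off by 0.3 kcal/mol, within the 1.1 kcal/mol allowed; the ranking is the same both times: the 2-chlorophenyl member lies lower in the gas phase and in the conductor-like model of acetonitrile.

How often such an estimate holds was counted on some computed cases of the class; for further cases it may hold less often.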